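The reaction as drawn is `C[N:5]=[N+:4]=[N-:1].C[C:3]#[C:7]c1ncco1>>C[n:5]1[n:4][n:1][c:7](-c2ncco2)[c:3]1C`, and the groups around the reacting atoms can be read directly from it. In the azide `C[N:5]=[N+:4]=[N-:1]` a methyl group sits on N5, N1 is the terminal nitrogen, and N4 stands between them. In the alkyne `C[C:3]#[C:7]c1ncco1` C3 carries a methyl group, while C7 carries the oxazole ring, attached through the ring carbon that lies between its oxygen and its nitrogen. The step drawn here, read from left to right, is a 1,3-dipolar cycloaddition of an azide to an alkyne. Two bonds form, N5-C3 and N1-C7. The product `C[c:3]1[c:7](-c2ncco2)[n:1][n:4][n:5]1C` holds a new ring of five atoms: N5, N4, N1, C7 and C3.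

The forecaster reasoned that both partners must bend before their orbitals overlap effectively. It thought that an alkyne with two substituents would resist the approach of the azide. The forecaster argued that the oxazole ring would lower the empty orbital of the alkyne and trim the barrier. For the overall energy change, the forecaster reasoned that trading two pi bonds for two sigma bonds in a new ring would release energy. It expected conjugation between the oxazole ring and the new ring to add further stabilisation.

How high does the saddle point stand? Before any answer, what follows is electronic energy at ωB97M-V/def2-TZVP on geometries from B3LYP-D3(BJ)/def2-SVP in the gas phase, with each barrier counted from the complex of the two partners, wherever nothing else is named. The calculation gives a 24.7 kcal/mol barrier in electronic energy above the complex of the two partners at ωB97M-V/def2-TZVP//B3LYP-D3(BJ)/def2-SVP in the gas phase. On the height of this climb, the blind forecast of 25.0 kcal/mol for the barrier in electronic energy above the complex of the two partners at ωB97M-V/def2-TZVP//B3LYP-D3(BJ)/def2-SVP in the gas phase lies 0.3 kcal/mol over the calculated value and counts as a hit.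

The discussion so far concerns one saddle point at one level, and the same structures can be evaluated at others. Level after level on the same structures (the saddle point and the minima on both sides, from B3LYP-D3(BJ)/def2-SVP), the barrier in electronic energy above the complex of the two partners in the gas phase reads 21.7 kcal/mol at B3LYP-D3(BJ)/def2-SVP, 20.7 kcal/mol at B3LYP-D3(BJ)/6-31G(d), 20.9 kcal/mol at PBE0-D3(BJ)/def2-SVP, 25.4 kcal/mol at ωB97X-D/6-311+G(d,p) and 24.7 kcal/mol at ωB97M-V/def2-TZVP. Each of these can be set against the level of the geometries. Going from B3LYP-D3(BJ)/def2-SVP to B3LYP-D3(BJ)/6-31G(d)//B3LYP-D3(BJ)/def2-SVP, in electronic energy in the gas phase, moves the barrier, counted from the complex of the two partners, by 1.0 kcal/mol: the two values count as about the same. Next, going from B3LYP-D3(BJ)/def2-SVP to PBE0-D3(BJ)/def2-SVP//B3LYP-D3(BJ)/def2-SVP, in electronic energy in the gas phase, moves the barrier, counted from the complex of the two partners, by 0.8 kcal/mol: the two values count as about the same. The last comparison of this kind is a separate case: going from B3LYP-D3(BJ)/def2-SVP to ωB97X-D/6-311+G(d,p)//B3LYP-D3(BJ)/def2-SVP, in electronic energy in the gas phase, raises the barrier, counted from the complex of the two partners, by 3.7 kcal/mol.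

The medium comes last, with two solvents and two continuum models for each. Toluene is the first solvent. The barrier, counted from the complex of the two partners, moves by 0.2 kcal/mol on the way from the gas phase into a conductor-like polarizable continuum model of toluene, at B3LYP-D3(BJ)/def2-SVP, in electronic energy: the two values count as about the same. With the second model, the barrier, counted from the complex of the two partners, moves by 0.8 kcal/mol on the way from the gas phase into the SMD (solvation model based on density) continuum model of toluene, at B3LYP-D3(BJ)/def2-SVP, in electronic energy: the two values count as about the same. Acetonitrile is the other solvent. The barrier, counted from the complex of the two partners, moves by 0.5 kcal/mol on the way from the gas phase into a conductor-like polarizable continuum model of acetonitrile, at B3LYP-D3(BJ)/def2-SVP, in electronic energy: the two values count as about the same. Its second model completes the series: the barrier, counted from the complex of the two partners, moves by 1.0 kcal/mol on the way from the gas phase into the SMD (solvation model based on density) continuum model of acetonitrile, at B3LYP-D3(BJ)/def2-SVP, in electronic energy: the two values count as about the same.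

The step then reaches the product. The path has a reaction energy of -73.8 kcal/mol in electronic energy between the minima at the two ends of the path at ωB97M-V/def2-TZVP//B3LYP-D3(BJ)/def2-SVP in the gas phase. It also has a reaction energy of -70.9 kcal/mol in electronic energy between the minima at the two ends of the path at B3LYP-D3(BJ)/def2-SVP in the gas phase. The blind forecast of -58.0 kcal/mol for the reaction energy in electronic energy between the minima at the two ends of the path at ωB97M-V/def2-TZVP//B3LYP-D3(BJ)/def2-SVP in the gas phase lies 15.8 kcal/mol over the calculated value.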